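`CC[N+:5](=[CH2:2])[O-:6].COC(=O)OC[C:1]#[CH:7]>>CC[N:5]1[CH2:2][CH:7]=[C:1](COC(=O)OC)[O:6]1`

`CC[N+:5](=[CH2:2])[O-:6].CCOC[C:1]#[CH:7]>>CCOC[C:1]1=[CH:7][CH2:2][N:5](CC)[O:6]1`

Read from left to right, both reactions drawn here are of one class: each is a 1,3-dipolar cycloaddition of a nitrone to an alkyne.

What stays the same in the methoxycarbonyloxy member, drawn on top, and the ethoxy member, drawn beneath it: the nitrone and the way it adds. The nitrone is a neutral molecule with charges on two atoms: N5 bears the plus charge and an ethyl group and is double-bonded to the methylene carbon C2, and O6 bears the minus charge. Its partner in each case is a terminal alkyne, with the triple bond between C1 and the hydrogen-bearing C7. Two bonds form, C2-C7 and O6-C1, and no bond breaks as drawn. C2-N5 drops to a single bond, and the C7-C1 triple bond becomes a double bond. The one change sits on the alkyne. C1 carries a methylene group, and that methylene carries the varied group through its oxygen: a methyl carbonate unit, the methoxycarbonyloxy group, in one member, and an ethoxy group in the other. So the varied group stands on no reacting atom; one methylene lies between it and C1, a carbon that gains a bond. Each product is a neutral ring of five atoms, N5, C2, C7, C1 and O6, with the double bond between C7 and C1, the ethyl group still on N5, and the side chain still on C1.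

The numbers compared are electronic energies at B3LYP-D3(BJ)/def2-SVP; for either member a barrier is the height above the separated molecules; gaps of 1.0 kcal/mol or less are left uncalled; both media use one set of geometries, optimised in the gas phase.

The methoxycarbonyloxy member's barrier stands at 4.0 kcal/mol and the ethoxy member's at 7.0 kcal/mol in the gas phase: the two lie 3.0 kcal/mol apart, and the methoxycarbonyloxy member has the lower barrier.

In a conductor-like polarizable continuum model of toluene, the methoxycarbonyloxy member has a barrier of 6.3 kcal/mol and the ethoxy member one of 8.8 kcal/mol, a gap of 2.5 kcal/mol with the methoxycarbonyloxy member as the lower.

The methoxycarbonyloxy member's barrier moves by +2.3 kcal/mol from the gas phase to the conductor-like model of toluene, the ethoxy member's by +1.8 kcal/mol; with its sign, as the ethoxy member's barrier less the methoxycarbonyloxy member's, the gap reads +3.0 kcal/mol and then +2.5 kcal/mol: a move of 0.5 kcal/mol.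

Over 266 counted pairs, made of 274 reactions of this class, a barrier's move has a median size of 2.2 kcal/mol, a gap's move one of 0.2 kcal/mol, and eight of ten gaps move by no more than 0.4 kcal/mol; among the 183 pairs with a called gap in the gas phase the order is the same in the conductor-like model of toluene for 173, the other way round for none and too close to call for 10; this pair is among those counted.

Turning to a further pair of the class, carry the gap over from the gas phase to the conductor-like model of toluene unchanged and allow 0.4 kcal/mol, which covers eight cases of ten; a single barrier is another matter: its median move, 2.2 kcal/mol, is at least twice the gap's, 0.2 kcal/mol; the 0.4 kcal/mol comes from the spread of the gaps' moves and says nothing of the error of the continuum model.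

Worked on this pair: a move of 0.5 kcal/mol, beyond the allowance of 0.4 kcal/mol; the order of the two holds, with the methoxycarbonyloxy member the lower in the gas phase as in the conductor-like model of toluene.

How often such an estimate holds was counted on some computed cases of the class; for further cases it may hold less often.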